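A: The forecaster thought of a single shift of a carbon substituent on seeing `C=[C:4]([C:6](C)=O)/[C:2](C)=[C:8](/C)N` and `C=[C:4]=[C:2](C)[C@:8](C)(N)[C:6](C)=O`. As drawn, the acetyl carbon C6 sits on C4 in the reactant and on C8 in the product. C4 also carries a terminal methylene group, and C8 carries a methyl group and the amino group.

B: Let me read the bonds off the drawings. C6-C4 breaks and C6-C8 forms. C2-C8 drops to a single bond, and C4-C2 rises to a double bond. C4 then stands between two double bonds, and C8 bears four different substituents. The reacting atoms C6, C4, C2 and C8 make up a ring of four atoms at the transition state. What did the forecaster make of the cost?

A: The forecaster reasoned that a neutral shift of this kind should be difficult, because the migrating carbon could not bond well to both ends at once. It thought that two features would ease this. The amino group on C8 was expected to steady positive character at that end. The carbonyl group on C6 was expected to let the migrating carbon carry some negative charge. The forecaster concluded that the barrier would come out below that of a plain hydrocarbon shift.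

B: And the place of the saddle point along the path?

A: The forecaster judged that the product should be the less comfortable side. It reasoned that the conjugation between the two unsaturated parts would be given up, and that a cumulated pair of double bonds would be created. The forecaster inferred that the transition state would lie toward the product. It expected the new bond to C8 to be somewhat the shorter of the two partial bonds.

B: Then start the calculation with the geometry. Where does the migrating carbon begin?

A: The optimised reactant has a C6-C4 distance of 1.51 Å at the reactant end of the path. At the saddle point the same pair of atoms shows a C6-C4 distance of 2.08 Å at the transition state. On this bond, the forecast of 2.20 Å for C6-C4 was 0.12 Å too long, which counts as a hit.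

B: And the contact on the other side?

A: There the calculation finds a C6-C8 distance of 2.09 Å. The forecast of 2.10 Å for C6-C8 was 0.01 Å too long, which counts as a hit. The path ends with a C6-C8 distance of 1.56 Å at the product end of the path.

B: How do the two partial bonds compare with each other?

A: C6-C8 at the transition state, 2.09 Å, and C6-C4, 2.08 Å, are about the same.

B: Distances are one measure. How much bonding is there in each contact?

A: A word on the terms: by bond order is meant the Wiberg bond order in the IAO basis, by charge the IAO charge, at B3LYP-D3(BJ)/def2-SVP. With that, the saddle point carries a bond order of 0.36 for C6-C4 at the transition state and a bond order of 0.34 for C6-C8.

B: What of the two bonds in the carbon chain?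

A: They come out with a bond order of 1.23 for C4-C2 and a bond order of 1.17 for C2-C8.

B: How far along is each of the bonds to C6?

A: C6-C4 has covered 65% of the way to its product bond order, and C6-C8 has covered 37% of the way to its product bond order. Averaged, the two forming and breaking bonds have made 51% of their change in bond order on average. As for where that places the saddle point, the blind forecast that the transition state would be late does not hold: the saddle point is central.

B: Does the path have any stop on the way?

A: The path runs in one stage.

B: Does the migrating carbon change its charge on the way up?

A: The calculation assigns 0.36 e on C6 at the reactant end of the path and 0.34 e on C6 at the transition state. The forecast that the migrating carbon would carry some negative charge does not hold: C6 stays positive, and its charge barely changes.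

B: Now the energies. How are they counted?

A: Throughout, the level is ωB97M-V/def2-TZVP//B3LYP-D3(BJ)/def2-SVP in the gas phase and the energies are given in electronic energy, unless something else is named; a barrier is counted from the minimum at the reactant end of the path. Between the two ends the calculation gives a reaction energy of 16.0 kcal/mol in electronic energy between the minima at the two ends of the path at ωB97M-V/def2-TZVP//B3LYP-D3(BJ)/def2-SVP in the gas phase.

B: How high is the climb?

A: The shift has a 75.1 kcal/mol barrier in electronic energy above the minimum at the reactant end of the path at ωB97M-V/def2-TZVP//B3LYP-D3(BJ)/def2-SVP in the gas phase. Against that number, the blind forecast of 36.0 kcal/mol for the barrier in electronic energy above the minimum at the reactant end of the path at ωB97M-V/def2-TZVP//B3LYP-D3(BJ)/def2-SVP in the gas phase was 39.1 kcal/mol too low.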